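`C[N+:9](C)([C@@H:2](CCc1ccco1)[CH3:3])[O-:7]>>c1coc(CC[CH:2]=[CH2:3])c1.C[N:9](C)[OH:7]`

`C[N+:9](C)([C@@H:2](CCCC#N)[CH3:3])[O-:7]>>N#CCCC[CH:2]=[CH2:3].C[N:9](C)[OH:7]`

The two reactions drawn here belong to one class: read from left to right, each is a Cope elimination.

Same in both: the reacting core. C2 is a secondary carbon carrying the methyl carbon C3 and the nitrogen N9. N9 holds two methyl groups and O7, with the positive charge drawn on N9 and the negative charge on O7. H3 is one of the three hydrogens on C3. In both reactions H3-O7 forms, H3-C3 breaks, C2-N9 breaks, and C3-C2 rises to a double bond.

One group is changed. In each molecule a chain of two methylene units leads away from C2. The 2-furyl member ends that chain in a furan ring, five ring atoms with one oxygen, joined through the ring carbon next to that oxygen. The cyanomethyl member ends it in a methylene carrying a cyano group. Neither group sits on an atom that gains or loses a bond, or next to one.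

Each reaction gives two molecules. One is a terminal alkene with its double bond between C2 and C3, the furan ring or the cyano group still in place at the other end of the chain. The other is dimethylhydroxylamine, the same molecule from both reactions, with N9 neutral.

All barriers here come from one level, B3LYP-D3(BJ)/def2-SVP, in the gas phase; each structure is optimised at B3LYP-D3(BJ)/def2-SVP, and the harmonic frequencies are computed on it at the same level; which barrier is the lower is said only for gaps over 1.0 kcal/mol; the zero of both barriers is the reactant at its lowest located minimum; a zero-point-corrected energy holds the electronic energy and the zero-point energy of the harmonic vibrations.

In electronic energy the calculation gives 19.1 kcal/mol for the 2-furyl member and 17.4 kcal/mol for the cyanomethyl member: the two lie 1.7 kcal/mol apart, and the cyanomethyl member has the lower barrier.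

For the 2-furyl member the barrier in the zero-point-corrected energy is 14.7 kcal/mol, for the cyanomethyl member it is 13.4 kcal/mol; between the two lies a gap of 1.3 kcal/mol, the cyanomethyl member being the lower.

Going from electronic energy to the zero-point-corrected energy, the barrier of the 2-furyl member moves by -4.4 kcal/mol, that of the cyanomethyl member by -4.0 kcal/mol; with its sign, as the cyanomethyl member's barrier less the 2-furyl member's, the gap reads -1.7 kcal/mol and then -1.3 kcal/mol: a move of 0.4 kcal/mol.

For the 65 pairs counted in this class, which 82 reactions make up, barriers move by 4.3 kcal/mol in the median, gaps by 0.4 kcal/mol, each taken without its sign; in eight of ten pairs the gap moves by 0.7 kcal/mol at most; taken over the 57 pairs whose gap is called in electronic energy: the same order in the zero-point-corrected energy in 56, the other order in none, too close to call in 1; the class's count takes in this pair too.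

For a further pair of this class, the gap in the zero-point-corrected energy is usually found within 0.7 kcal/mol of the gap in electronic energy; a barrier by itself moves by 4.3 kcal/mol in the median, at least twice as far as a gap (0.4 kcal/mol); these numbers are on the change of the kind of energy alone, not on how true the harmonic treatment is.

This pair's gap moves by 0.4 kcal/mol, within the allowance of 0.7 kcal/mol; and the order stands: the lower barrier is the cyanomethyl member's in electronic energy and in the zero-point-corrected energy.

How often such an estimate holds was counted on some computed cases of the class; for further cases it may hold less often.

Outside that comparison, on the same geometries, the more reliable ωB97M-V/def2-TZVP gives electronic barriers of 26.4 kcal/mol for the 2-furyl member and 26.6 kcal/mol for the cyanomethyl member. By those values the two barriers are too close to rank. With zero-point energy, by the same corrections as above, they become 22.0 kcal/mol for the 2-furyl member and 22.6 kcal/mol for the cyanomethyl member, so there the two barriers are too close to rank.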